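In `CC(C)CC[S@H+:7][SiH2-:8]>>CC(C)CC[S:7][SiH3:8]`, Si8-H7 forms and S7-H7 breaks. As drawn, from left to right, this step is a shift of a hydrogen from sulfur to silicon in the Lewis adduct of a silylene with a single thiol molecule, the second half of the insertion into the S-H bond, computed in the gas phase. The structures as drawn show what has to happen. In the reactant, S7 carries H7, the branched five-carbon chain and Si8, with a formal positive charge on S7 and a formal negative charge on Si8. Silicon holds two hydrogens there. In the product, the formal charges are gone and Si8 holds three hydrogens, one of them the former H7. S7 and Si8 are joined in both drawings, so H7 passes between two neighbouring atoms. The chain is drawn alike on both sides.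

The saddle point and the minima on both sides were optimised at B3LYP-D3(BJ)/def2-SVP in the gas phase, and every other level named below is a single point on those geometries. How high does the saddle point stand above the reactant? What is the reaction energy between the two ends? How far do these numbers differ from level to level?

Energies are given in electronic energy at B3LYP-D3(BJ)/def2-SVP in the gas phase and a barrier is counted from the reactant at its lowest located minimum, unless something else is named. For the shift of H7, the calculation yields a 16.1 kcal/mol barrier above the reactant at its lowest located minimum, in electronic energy at B3LYP-D3(BJ)/def2-SVP in the gas phase. Between the two ends of the step lies a -43.8 kcal/mol reaction energy between the reactant and the product, each at its lowest located minimum, in electronic energy at B3LYP-D3(BJ)/def2-SVP in the gas phase.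

The next level is the one with the dispersion term left out. Here the step has a 15.1 kcal/mol barrier above the reactant at its lowest located minimum, in electronic energy at B3LYP/def2-SVP//B3LYP-D3(BJ)/def2-SVP in the gas phase. Its two ends are separated by a -43.2 kcal/mol reaction energy between the reactant and the product, each at its lowest located minimum, in electronic energy at B3LYP/def2-SVP//B3LYP-D3(BJ)/def2-SVP in the gas phase. At B3LYP-D3(BJ)/def2-SVP, in electronic energy, the D3(BJ) dispersion term moves the barrier, counted from the reactant at its lowest located minimum, by 1.0 kcal/mol: the two values count as about the same.

A different functional and a different basis set come next. This single point gives a 16.4 kcal/mol barrier above the reactant at its lowest located minimum, in electronic energy at PBE0-D3(BJ)/def2-TZVP//B3LYP-D3(BJ)/def2-SVP in the gas phase. For the step as a whole, it gives a -44.0 kcal/mol reaction energy between the reactant and the product, each at its lowest located minimum, in electronic energy at PBE0-D3(BJ)/def2-TZVP//B3LYP-D3(BJ)/def2-SVP in the gas phase. With B3LYP-D3(BJ)/def2-SVP as the reference, PBE0-D3(BJ)/def2-TZVP//B3LYP-D3(BJ)/def2-SVP moves the barrier, counted from the reactant at its lowest located minimum, by no more than 0.3 kcal/mol, in electronic energy in the gas phase: the two values count as about the same.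

Two further levels remain, both with that same basis set. One of them gives an 18.5 kcal/mol barrier above the reactant at its lowest located minimum, in electronic energy at ωB97X-D/def2-TZVP//B3LYP-D3(BJ)/def2-SVP in the gas phase. The step as a whole then has a -46.3 kcal/mol reaction energy between the reactant and the product, each at its lowest located minimum, in electronic energy at ωB97X-D/def2-TZVP//B3LYP-D3(BJ)/def2-SVP in the gas phase. With B3LYP-D3(BJ)/def2-SVP as the reference, ωB97X-D/def2-TZVP//B3LYP-D3(BJ)/def2-SVP gives a barrier, counted from the reactant at its lowest located minimum, that is 2.4 kcal/mol higher, in electronic energy in the gas phase. The other gives a 19.5 kcal/mol barrier above the reactant at its lowest located minimum, in electronic energy at ωB97M-V/def2-TZVP//B3LYP-D3(BJ)/def2-SVP in the gas phase. Its value for the step as a whole is a -44.8 kcal/mol reaction energy between the reactant and the product, each at its lowest located minimum, in electronic energy at ωB97M-V/def2-TZVP//B3LYP-D3(BJ)/def2-SVP in the gas phase. With B3LYP-D3(BJ)/def2-SVP as the reference, ωB97M-V/def2-TZVP//B3LYP-D3(BJ)/def2-SVP gives a barrier, counted from the reactant at its lowest located minimum, that is 3.4 kcal/mol higher, in electronic energy in the gas phase.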